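Look at the reaction as drawn: `[CH:9]#[N+:1][CH2-:5].FC(F)(F)[C:3]1=[CH:2]CCCC1>>FC(F)(F)[C@:3]12CCCC[C@H:2]1[CH2:5][N:1]=[CH:9]2`. What sits on the reacting atoms? In the cyclohexene, C3 carries the trifluoromethyl group and a ring methylene, C2 carries one hydrogen and a ring methylene, and C3 and C2 are joined by the ring's double bond. On the other molecule, C9 is a terminal carbon with one hydrogen, triply bonded to N1, which has the formal positive charge; C5 is a methylene end on N1 with the formal negative charge. As drawn, from left to right, this step is a 1,3-dipolar cycloaddition of a nitrile ylide to an alkene. Which bonds must change? C9-C3 forms and C5-C2 forms, and C3-C2 drops to a single bond. What is new in the product? A five-membered ring of C3, C9, N1, C5 and C2 now shares C3 and C2 with the carbocycle. C9 and N1 are joined by a carbon-nitrogen double bond, C3 bears no hydrogen, and the formal charges are gone. Counted from the separated molecules: electronic energies, gas phase, geometries from B3LYP-D3(BJ)/def2-SVP throughout. This step's barrier is 5.6 kcal/mol at B3LYP-D3(BJ)/def2-SVP and 8.5 kcal/mol at B3LYP-D3(BJ)/def2-TZVP: it moves by +2.9 kcal/mol. The 250 steps of its class computed alike show +1.9 kcal/mol in the median for that change, eight of ten between +1.4 kcal/mol and +2.6 kcal/mol: this step lies over the upper end of that span. Take the barrier at B3LYP-D3(BJ)/def2-SVP of a next step computed alike and add the median of its class; the barrier at B3LYP-D3(BJ)/def2-TZVP should lie within 0.7 kcal/mol of that: eight of ten or more of the counted steps lay inside. The bare distance between this step's two barriers is 2.9 kcal/mol; the median puts the sum at 7.5 kcal/mol, a distance of 1.0 kcal/mol: outside the allowance. This step does not belong to the 250 steps counted.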